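`CC(=O)N/[CH:5]=[CH:9]/[CH:2]=[CH:8]/COC[CH:3]=[CH2:4]`

On the drawing, C5 carries an acetamido group through its nitrogen, and C5 is double-bonded to C9. C9 is joined to C2, and C2 is double-bonded to C8. C8 carries a methylene that runs through the ether oxygen and a second methylene to C3. C3 is double-bonded to C4, a bare terminal methylene. Drawn out, the step is `CC(=O)N/[CH:5]=[CH:9]/[CH:2]=[CH:8]/COC[CH:3]=[CH2:4]>>CC(=O)N[C@@H:5]1[CH2:4][C@H:3]2COC[C@@H:8]2[CH:2]=[CH:9]1`. The step drawn here, read from left to right, is an intramolecular Diels-Alder reaction. Two bonds form, C8-C3 and C5-C4. C3-C4 drops to a single bond, and so do C8-C2 and C9-C5, while C2-C9 rises to a double bond. The product as drawn has a six-membered carbon ring fused to a five-membered ring that holds the oxygen. This path has the trans transition state.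

The forecaster reasoned that the nitrogen on C5 would concentrate nucleophilic character at C8. It reasoned that the short tether would pull C8 and C3 into reach of each other. From both arguments the forecaster expected C8-C3 to change before C5-C4. The imbalance should stay moderate, so the forecaster expected a path in one stage with no intermediate. The tether and the nitrogen should ease the barrier, and the trans arrangement should push it up. The forecaster expected a central transition state, at about the midpoint of bond formation.

Now for the path itself. Unless something else is named, barriers are counted from the minimum at the reactant end of the path and given in electronic energy, in the gas phase, at B3LYP-D3(BJ)/def2-SVP, and by bond order is meant the Wiberg bond order in the IAO basis. The atoms to watch are C3, C4, C5 and C8. 4% of the way along the stretch of the path in which the bonds change, the electronic energy at B3LYP-D3(BJ)/def2-SVP in the gas phase lies 9.2 kcal/mol above the minimum at the reactant end of the path; C8-C3 measures 2.58 Å (bond order 0.07), C5-C4 measures 2.72 Å (0.06).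

Where does the transition state lie? 47% of the stretch of the path in which the bonds change lies before the transition state. How high is the climb to it? The calculation gives a barrier that comes to 21.7 kcal/mol in electronic energy above the minimum at the reactant end of the path at ωB97M-V/def2-TZVP//B3LYP-D3(BJ)/def2-SVP in the gas phase, and the path's own energies give a barrier that comes to 18.0 kcal/mol in electronic energy above the minimum at the reactant end of the path at B3LYP-D3(BJ)/def2-SVP in the gas phase. The blind forecast of 24.0 kcal/mol for the barrier in electronic energy above the minimum at the reactant end of the path at B3LYP-D3(BJ)/def2-SVP in the gas phase proved 6.0 kcal/mol too high.

How far have the forming bonds got at that point? The blind forecast that the transition state would be central does not hold: the two forming bonds have made 37% of their change in bond order at the transition state, on average: by that measure (under 40% early, over 60% late) it is early; where it lies on the way, in per cent of the stretch, is another measure. Do C8-C3 and C5-C4 change in sequence? The blind forecast that C8-C3 would change before C5-C4 along the path stays open: the calculation does not settle it. C8-C3 has made half of its change by 53% of the stretch of the path in which the bonds change; C5-C4 has made half of its change by 57% of that stretch. On the shape of the path, the blind forecast that the path would run in one stage holds: the path has a single stage.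

The same four atoms, C3, C4, C5 and C8, come up once more. 99% of the way along the stretch of the path in which the bonds change, the electronic energy at B3LYP-D3(BJ)/def2-SVP in the gas phase lies 18.1 kcal/mol below the minimum at the reactant end of the path; C8-C3 measures 1.58 Å (bond order 0.93), C5-C4 measures 1.72 Å (0.91). The point at 99% of that stretch is not the path's end: its energy stands 13.2 kcal/mol above the minimum at the product end of the path. The whole step carries a -31.3 kcal/mol reaction energy in electronic energy between the minima at the two ends of the path at B3LYP-D3(BJ)/def2-SVP in the gas phase.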